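The forecaster saw the structures, the bonds that change, the level of theory, the medium and the question asked, and it saw no number of the calculation. Every computed energy, length, bond order and charge lay out of its sight. The reaction it faced is `c1cc[n:5]cc1.C=CC[CH2:7][Br:3]>>C=CC[CH2:7][n+:5]1ccccc1.[Br-:3]`. The step drawn here, read from left to right, is a Menshutkin-type alkylation of an azine at nitrogen by an alkyl halide. Partner A is `c1cc[n:5]cc1`, which bears N5, and partner B is `C=CC[CH2:7][Br:3]`, which bears Br3 and C7. N5 is the ring nitrogen of a six-membered ring, and C7 is the methylene carbon that carries Br3. One further methylene group stands between C7 and the carbon-carbon double bond at the end of the chain. Both molecules on the left are neutral. On the right N5 carries a formal positive charge and Br3 stands alone as a bromide anion. N5-C7 forms and C7-Br3 breaks.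

From these structures the forecaster reasoned that N5 would attack C7 from the side opposite Br3, and that the carbon-bromine bond would break in the same motion. The forecaster reasoned that a polar medium would stabilise the transition state, since neutral reactants would give charged products. The forecaster judged the double bond to be one bond too far from C7 to give conjugative help. The forecaster thought partner A a moderate nucleophile and the bromine a good leaving group. The forecaster guessed a figure for the barrier from these points. It expected C7-Br3 to be stretched beyond its normal length at the transition state. It pictured N5-C7 as still long at that point. The forecaster argued that charge separation would demand fairly advanced bond breaking before an ion pair could form. It concluded that the transition state would be central.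

What does the path look like between its two ends? The path runs in one stage, with a single imaginary frequency of 411i cm-1 at its saddle point. N5-C7 makes up 52% of the stretching of the two forming and breaking bonds in the imaginary mode, and C7-Br3 makes up 48% of the stretching of the two forming and breaking bonds in the imaginary mode. The three reacting atoms stand in a line described by an angle N5-C7-Br3 of 163° at the transition state. For the bond that breaks, the optimised structures have C7-Br3 at 2.00 Å at the reactant end of the path and C7-Br3 at 2.46 Å at the transition state. The forecast of 2.45 Å for C7-Br3 came out 0.01 Å too short, which counts as a hit. The new bond comes next. The product side has N5-C7 at 1.48 Å at the product end of the path, set against N5-C7 at 2.24 Å at the transition state. The forecast of 2.15 Å for N5-C7 came out 0.09 Å too short, which counts as a hit.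

For the energies of the step, the level is ωB97M-V/def2-TZVP//B3LYP-D3(BJ)/ma-def2-SVP (with p functions on hydrogen) in a conductor-like polarizable continuum model of acetonitrile and the energies are given in electronic energy, unless something else is named; a barrier is counted from the separated molecules; the geometries were optimised in that medium too. Between the two ends of the step the calculation has a -19.1 kcal/mol reaction energy in electronic energy between the separate, relaxed molecules of the two sides at ωB97M-V/def2-TZVP//B3LYP-D3(BJ)/ma-def2-SVP (with p functions on hydrogen) in a conductor-like polarizable continuum model of acetonitrile. The frontier orbitals of the separated molecules describe the partners before they meet. Partner A has the HOMO of partner A at -7.4 eV at B3LYP-D3(BJ)/ma-def2-SVP (with p functions on hydrogen) and the LUMO of partner A at -1.2 eV at B3LYP-D3(BJ)/ma-def2-SVP (with p functions on hydrogen). Partner B has the HOMO of partner B at -7.4 eV at B3LYP-D3(BJ)/ma-def2-SVP (with p functions on hydrogen) and the LUMO of partner B at -0.6 eV at B3LYP-D3(BJ)/ma-def2-SVP (with p functions on hydrogen). The gap from the HOMO of partner B to the LUMO of partner A at B3LYP-D3(BJ)/ma-def2-SVP (with p functions on hydrogen), 6.2 eV, is smaller than the gap from the HOMO of partner A to the LUMO of partner B at B3LYP-D3(BJ)/ma-def2-SVP (with p functions on hydrogen), 6.9 eV. Reaching the geometry of the saddle point costs each partner energy. The electronic distortion energy of partner B at B3LYP-D3(BJ)/ma-def2-SVP (with p functions on hydrogen) in a conductor-like polarizable continuum model of acetonitrile, 19.2 kcal/mol, is larger than that of partner A, 0.2 kcal/mol. The distorted partners then meet, with an electronic interaction energy of -8.4 kcal/mol between the two distorted partners at the transition state at B3LYP-D3(BJ)/ma-def2-SVP (with p functions on hydrogen) in a conductor-like polarizable continuum model of acetonitrile. Beside these terms stands a barrier in electronic energy above the separated molecules at B3LYP-D3(BJ)/ma-def2-SVP (with p functions on hydrogen) in a conductor-like polarizable continuum model of acetonitrile that comes to 11.1 kcal/mol. The reference value for the climb is a barrier in electronic energy above the separated molecules at ωB97M-V/def2-TZVP//B3LYP-D3(BJ)/ma-def2-SVP (with p functions on hydrogen) in a conductor-like polarizable continuum model of acetonitrile that comes to 16.4 kcal/mol. The blind forecast of 23.0 kcal/mol for the barrier in electronic energy above the separated molecules at ωB97M-V/def2-TZVP//B3LYP-D3(BJ)/ma-def2-SVP (with p functions on hydrogen) in a conductor-like polarizable continuum model of acetonitrile came out 6.6 kcal/mol too high.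

The remaining question concerns where the saddle point lies along the path. By bond order is meant the Wiberg bond order in the IAO basis, by charge the IAO charge, at B3LYP-D3(BJ)/ma-def2-SVP (with p functions on hydrogen). The atoms of the reacting centre come first, each at both points of the path. The nitrogen has a charge of -0.33 e on N5 at the reactant end of the path and a charge of -0.20 e on N5 at the transition state. The carbon has a charge of -0.23 e on C7 at the reactant end of the path and a charge of -0.08 e on C7 at the transition state. The bromine has a charge of -0.15 e on Br3 at the reactant end of the path and a charge of -0.60 e on Br3 at the transition state. The two changing bonds then speak through their bond orders. The optimised saddle point has an N5-C7 bond order of 0.27 and a C7-Br3 bond order of 0.51. Measured against the ends of the path, N5-C7 has covered 29% of the way to its product bond order, and C7-Br3 has covered 46% of the way to its product bond order. On average the two forming and breaking bonds stand at 38% of their change in bond order. The blind forecast that the transition state would be central does not hold: the saddle point is early.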